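`CO[C-:6]([CH:3]=[CH2:1])[N+:4]#[C:8]C>>CO[C:6]1=[CH:3][CH2:1][C:8](C)=[N:4]1`

`C[C:8]#[N+:4][C-:6](c1ccccc1)[CH:3]=[CH2:1]>>C[C:8]1=[N:4][C:6](c2ccccc2)=[CH:3][CH2:1]1`

Each of the two reactions drawn here, read from left to right, is a 1,5-electrocyclisation of a C-vinyl nitrile ylide.

The methoxy member and the phenyl member share one reacting chain of five atoms, running C1, C3, C6, N4, C8. In each, C1 is the terminal methylene carbon of a vinyl group and C3 is its inner carbon. C3 is bonded to C6, which carries the formal negative charge; C6 is bonded to N4, which carries the formal positive charge; and N4 is triply bonded to C8, which bears a methyl group.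

The change as drawn is the same in both reactions. C8-C1 forms and joins the two ends of the chain, and no bond breaks. C3-C1 drops to a single bond, N4-C8 drops to a double bond, and C6-C3 rises to a double bond.

The one group that is changed stands on C6: the methoxy member has the oxygen of its methoxy group bonded there, the phenyl member a carbon of its phenyl ring. C6 is the middle atom of the chain, a neighbour of C3 and N4, and two bonds from each end of the new bond.

Each product is a neutral molecule with a five-membered ring that holds one nitrogen atom. The ring carries a methyl group, a methylene carbon, a carbon-nitrogen double bond and a carbon-carbon double bond, and the methoxy or phenyl group stays on the ring carbon between nitrogen and that carbon-carbon double bond.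

One set of geometries, from B3LYP-D3(BJ)/def2-SVP, serves both levels; the kind of energy and the medium stay the same throughout: electronic energy, in the gas phase; which barrier is the lower is said only for gaps over 1.0 kcal/mol; the zero of both barriers is the reactant at its lowest located minimum.

For the methoxy member the barrier at B3LYP-D3(BJ)/def2-SVP is 10.1 kcal/mol, for the phenyl member it is 11.4 kcal/mol: the methoxy member has the lower barrier, by 1.3 kcal/mol.

At B3LYP-D3(BJ)/def2-TZVP the barrier is 9.6 kcal/mol for the methoxy member and 10.8 kcal/mol for the phenyl member, a gap of 1.2 kcal/mol with the methoxy member as the lower.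

Between B3LYP-D3(BJ)/def2-SVP and B3LYP-D3(BJ)/def2-TZVP the two barriers move by -0.5 kcal/mol (the methoxy member) and -0.6 kcal/mol (the phenyl member): the gap (the phenyl member's barrier less the methoxy member's) goes from +1.3 kcal/mol to +1.2 kcal/mol and so moves by 0.1 kcal/mol.

Among 112 counted pairs that 98 reactions of the class form, barriers move by 0.5 kcal/mol in the median, gaps by 0.2 kcal/mol, each taken without its sign; in eight of ten pairs the gap moves by 0.5 kcal/mol at most; 57 of the pairs have a gap that is called at B3LYP-D3(BJ)/def2-SVP: at B3LYP-D3(BJ)/def2-TZVP the order is kept in 51 of these, turned round in none and too close to call in 6; this pair is among those counted.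

If a further pair of this class is in question, the gap at B3LYP-D3(BJ)/def2-SVP stands for the gap at B3LYP-D3(BJ)/def2-TZVP, give or take 0.5 kcal/mol in eight cases of ten; a single barrier is another matter: its median move, 0.5 kcal/mol, is at least twice the gap's, 0.2 kcal/mol; what is counted is what the change of level does to a pair's gap, not the error of either level.

With 0.1 kcal/mol, the move of this pair's gap lies within the allowance of 0.5 kcal/mol; and the order stands: the lower barrier is the methoxy member's at B3LYP-D3(BJ)/def2-SVP and at B3LYP-D3(BJ)/def2-TZVP.

How often such an estimate holds was counted on some computed cases of the class; for further cases it may hold less often.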